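`C[C:9](C)=[N+:2]=[N-:8].c1ccc(C[C:1]#[CH:7])nc1`

Two methyl groups sit on C9 of `C[C:9](C)=[N+:2]=[N-:8]`, and C9 is double-bonded to N2, with N8 at the open end of the diazo unit. A methylene group on C1 of `c1ccc(C[C:1]#[CH:7])nc1` links the alkyne to a pyridine ring, and C7 bears only hydrogen. The step as drawn is `C[C:9](C)=[N+:2]=[N-:8].c1ccc(C[C:1]#[CH:7])nc1>>C[C:9]1(C)[N:2]=[N:8][CH:7]=[C:1]1Cc1ccccn1`. The step drawn here, read from left to right, is a 1,3-dipolar cycloaddition of a diazo compound to an alkyne. Two bonds form, C9-C1 and N8-C7, while C9-N2 drops to a single bond and C1-C7 to a double bond, so the five-membered ring of `CC1(C)N=NC=C1Cc1ccccn1` closes.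

The forecaster reasoned that the two methyl groups would make C9 a stronger nucleophile. The forecaster judged the alkyne a weak partner without an electron-withdrawing group, and it thought the substituent on C1 would supply little activation. The forecaster concluded that the barrier would stay up on these counts. The forecaster reasoned that trading two pi bonds for two sigma bonds would release energy. It thought the quaternary ring carbon would temper that gain.

The setting, unless another is named: electronic energy, ωB97M-V/def2-TZVP//B3LYP-D3(BJ)/def2-SVP, the gas phase, with a barrier measured from the separated molecules. The calculation arrives at a 12.9 kcal/mol barrier above the separated molecules, in electronic energy at ωB97M-V/def2-TZVP//B3LYP-D3(BJ)/def2-SVP in the gas phase. The blind forecast of 24.0 kcal/mol for the barrier in electronic energy above the separated molecules at ωB97M-V/def2-TZVP//B3LYP-D3(BJ)/def2-SVP in the gas phase lies 11.1 kcal/mol over the calculated value.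

Zero-point energy is the vibrational energy that every molecule retains in its lowest state. With that term, the saddle point stands at a 14.2 kcal/mol barrier above the separated molecules, in electronic energy with zero-point energy at ωB97M-V/def2-TZVP//B3LYP-D3(BJ)/def2-SVP in the gas phase. For enthalpy the figure is a 13.6 kcal/mol barrier above the separated molecules, in enthalpy at ωB97M-V/def2-TZVP//B3LYP-D3(BJ)/def2-SVP in the gas phase. In free energy the step shows a 26.8 kcal/mol barrier above the separated molecules, in free energy (harmonic, 1 atm) at ωB97M-V/def2-TZVP//B3LYP-D3(BJ)/def2-SVP in the gas phase. Treating the low modes after Grimme gives a 27.7 kcal/mol barrier above the separated molecules, in free energy (low modes after Grimme, 1 atm) at ωB97M-V/def2-TZVP//B3LYP-D3(BJ)/def2-SVP in the gas phase. The change of standard state brings a 24.9 kcal/mol barrier above the separated molecules, in free energy (harmonic, 1 M) at ωB97M-V/def2-TZVP//B3LYP-D3(BJ)/def2-SVP in the gas phase. With both treatments at once, the step shows a 25.8 kcal/mol barrier above the separated molecules, in free energy (low modes after Grimme, 1 M) at ωB97M-V/def2-TZVP//B3LYP-D3(BJ)/def2-SVP in the gas phase.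

The functional and basis set can be varied next. Level after level on the same structures (the saddle point and the minima on both sides, from B3LYP-D3(BJ)/def2-SVP), the barrier in electronic energy above the separated molecules in the gas phase reads 9.5 kcal/mol at B3LYP-D3(BJ)/def2-SVP, 8.1 kcal/mol at B3LYP-D3(BJ)/6-31G(d), 15.0 kcal/mol at M06-2X/def2-TZVP, 11.3 kcal/mol at PBE0-D3(BJ)/def2-TZVP and 12.9 kcal/mol at ωB97M-V/def2-TZVP. Each level can also be set against the one that produced the geometries. Set against B3LYP-D3(BJ)/def2-SVP, B3LYP-D3(BJ)/6-31G(d)//B3LYP-D3(BJ)/def2-SVP lowers the barrier, counted from the separated molecules, by 1.4 kcal/mol; both barriers are in electronic energy in the gas phase. In the same comparison, set against B3LYP-D3(BJ)/def2-SVP, M06-2X/def2-TZVP//B3LYP-D3(BJ)/def2-SVP raises the barrier, counted from the separated molecules, by 5.5 kcal/mol; both barriers are in electronic energy in the gas phase. The third entry runs alike: set against B3LYP-D3(BJ)/def2-SVP, PBE0-D3(BJ)/def2-TZVP//B3LYP-D3(BJ)/def2-SVP raises the barrier, counted from the separated molecules, by 1.8 kcal/mol; both barriers are in electronic energy in the gas phase.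

Continuum media come last, two solvents with two models each. At B3LYP-D3(BJ)/def2-SVP, in electronic energy, a conductor-like polarizable continuum model of acetonitrile in place of the gas phase raises the barrier, counted from the separated molecules, by 1.7 kcal/mol, and at B3LYP-D3(BJ)/def2-SVP, in electronic energy, the SMD (solvation model based on density) continuum model of acetonitrile in place of the gas phase raises the barrier, counted from the separated molecules, by 1.5 kcal/mol. At B3LYP-D3(BJ)/def2-SVP, in electronic energy, a conductor-like polarizable continuum model of toluene in place of the gas phase moves the barrier, counted from the separated molecules, by 0.9 kcal/mol: the two values count as about the same, and at B3LYP-D3(BJ)/def2-SVP, in electronic energy, the SMD (solvation model based on density) continuum model of toluene in place of the gas phase raises the barrier, counted from the separated molecules, by 1.2 kcal/mol.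

The path closes with a -54.1 kcal/mol reaction energy between the minima at the two ends of the path, in electronic energy at ωB97M-V/def2-TZVP//B3LYP-D3(BJ)/def2-SVP in the gas phase. The step also shows a -49.2 kcal/mol reaction energy between the minima at the two ends of the path, in electronic energy at B3LYP-D3(BJ)/def2-SVP in the gas phase. The calculation also has a -60.5 kcal/mol reaction energy between the separate, relaxed molecules of the two sides, in electronic energy at ωB97M-V/def2-TZVP//B3LYP-D3(BJ)/def2-SVP in the gas phase. The blind forecast of -41.0 kcal/mol for the reaction energy in electronic energy between the separate, relaxed molecules of the two sides at ωB97M-V/def2-TZVP//B3LYP-D3(BJ)/def2-SVP in the gas phase lies 19.5 kcal/mol over the calculated value.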